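In `[CH2:7]=[S+:1][O-:2].C/[CH:9]=[CH:3]\c1ccncc1>>C[C@@H:9]1[O:2][S:1][CH2:7][C@@H:3]1c1ccncc1`, the alkene carbon C9 bears a methyl group and its neighbour C3 bears a pyridine ring, while in the sulfine the sulfur S1 stands between the methylene carbon C7 and the oxygen O2. As drawn, S1 carries a formal positive charge and O2 a formal negative one. Two bonds must form, C7-C3 and O2-C9, so a five-membered ring closes through O2, S1, C7, C3 and C9. C7-S1 and C3-C9 drop to single bonds in the same step. The step drawn here, read from left to right, is a 1,3-dipolar cycloaddition of a sulfine (a thiocarbonyl oxide) to an alkene.

How high should the climb be from these structures alone? The forecaster reasoned that the sulfine would be a small, highly polarized and rather unstabilized partner. It expected such a partner to react readily with an alkene activated by its aromatic ring. The forecaster argued that two new sigma bonds would replace two pi bonds and that the carbon-sulfur pi bond among them would be weak. It thought the relatively weak sulfur-oxygen single bond in the ring would offset part of that gain. It concluded that the step would be clearly exothermic.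

In the energies that follow, the level is ωB97M-V/def2-TZVP//B3LYP-D3(BJ)/def2-SVP in the gas phase and the energies are given in electronic energy, unless something else is named; a barrier is counted from the separated molecules. The calculation gives the saddle point a barrier of 19.1 kcal/mol in electronic energy above the separated molecules at ωB97M-V/def2-TZVP//B3LYP-D3(BJ)/def2-SVP in the gas phase. The blind forecast of 16.0 kcal/mol for the barrier in electronic energy above the separated molecules at ωB97M-V/def2-TZVP//B3LYP-D3(BJ)/def2-SVP in the gas phase was 3.1 kcal/mol too low.

The value depends on where the count starts. The two partners form a complex at the reactant end of the path, and from that starting point the same saddle point stands at a barrier of 25.1 kcal/mol in electronic energy above the complex of the two partners at ωB97M-V/def2-TZVP//B3LYP-D3(BJ)/def2-SVP in the gas phase. As for the distance between the two zeros, counted from the complex of the two partners the barrier in electronic energy at B3LYP-D3(BJ)/def2-SVP in the gas phase is 9.7 kcal/mol higher than counted from the separated molecules. Keep basis-set superposition in mind: with a double-zeta basis, partners that sit close use each other's basis functions, so the complex and the saddle point both come out a few kcal/mol too low relative to the separated molecules.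

The same structures can then be carried through other levels of theory. On the geometries optimised at B3LYP-D3(BJ)/def2-SVP, the saddle point's and those of the minima on both sides, the barrier in electronic energy above the separated molecules in the gas phase comes to 8.2 kcal/mol at B3LYP-D3(BJ)/def2-SVP, 16.2 kcal/mol at B3LYP-D3(BJ)/def2-TZVP, 8.0 kcal/mol at PBE0-D3(BJ)/def2-SVP, 15.4 kcal/mol at PBE0-D3(BJ)/def2-TZVP and 19.1 kcal/mol at ωB97M-V/def2-TZVP. With the basis changed, set against B3LYP-D3(BJ)/def2-SVP, B3LYP-D3(BJ)/def2-TZVP//B3LYP-D3(BJ)/def2-SVP raises the barrier, counted from the separated molecules, by 8.0 kcal/mol, both in electronic energy in the gas phase. With the functional changed, set against B3LYP-D3(BJ)/def2-SVP, PBE0-D3(BJ)/def2-SVP//B3LYP-D3(BJ)/def2-SVP moves the barrier, counted from the separated molecules, by 0.2 kcal/mol, which counts as about the same, both in electronic energy in the gas phase. With both changed, set against B3LYP-D3(BJ)/def2-SVP, PBE0-D3(BJ)/def2-TZVP//B3LYP-D3(BJ)/def2-SVP raises the barrier, counted from the separated molecules, by 7.2 kcal/mol, both in electronic energy in the gas phase.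

The last variation concerns the surrounding medium. Going from the gas phase to a conductor-like polarizable continuum model of acetonitrile at B3LYP-D3(BJ)/def2-SVP, in electronic energy, raises the barrier, counted from the separated molecules, by 1.8 kcal/mol, and going from the gas phase to the SMD (solvation model based on density) continuum model of acetonitrile at B3LYP-D3(BJ)/def2-SVP, in electronic energy, raises the barrier, counted from the separated molecules, by 1.1 kcal/mol. In the remaining pair, going from the gas phase to a conductor-like polarizable continuum model of toluene at B3LYP-D3(BJ)/def2-SVP, in electronic energy, moves the barrier, counted from the separated molecules, by 1.0 kcal/mol, which counts as about the same, and going from the gas phase to the SMD (solvation model based on density) continuum model of toluene at B3LYP-D3(BJ)/def2-SVP, in electronic energy, moves the barrier, counted from the separated molecules, by 0.9 kcal/mol, which counts as about the same.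

The step has a -29.2 kcal/mol reaction energy in electronic energy between the minima at the two ends of the path at ωB97M-V/def2-TZVP//B3LYP-D3(BJ)/def2-SVP in the gas phase. The same path has a -33.5 kcal/mol reaction energy in electronic energy between the minima at the two ends of the path at B3LYP-D3(BJ)/def2-SVP in the gas phase. The two sides have a -38.2 kcal/mol reaction energy in electronic energy between the separate, relaxed molecules of the two sides at ωB97M-V/def2-TZVP//B3LYP-D3(BJ)/def2-SVP in the gas phase. The blind forecast of -32.0 kcal/mol for the reaction energy in electronic energy between the separate, relaxed molecules of the two sides at ωB97M-V/def2-TZVP//B3LYP-D3(BJ)/def2-SVP in the gas phase was 6.2 kcal/mol too high.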